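On the board we have the drawn reaction: `C1N(CCCC1)c1ccc(/[CH:1]=[CH:9]/[C:6](=O)c2c(ccs2)C)cc1.C(C(OC)=O)[S-:4]>>c1([C@@H:1](/[CH:9]=[C:6](\[O-])c2c(C)ccs2)[S:4]CC(OC)=O)ccc(cc1)N1CCCCC1`. Let us read the left side slowly. The substrate has a carbonyl carbon, C6, that carries a thiophene ring with a methyl group. C6 is joined to C9, and C9 is double-bonded to C1. C1 bears a benzene ring, and the para position of that ring holds the nitrogen of a piperidine ring. The thioglycolate thiolate has its formal negative charge on S4, and S4 sits on a methylene group next to the ester group. On the right side S4 is bonded to C1, and the negative charge stands on the oxygen at C6. So C1-S4 forms, C9-C1 becomes a single bond, C6-C9 rises to a double bond, and the C=O at C6 drops to a single bond. The drawing shows a conjugate addition of a thiolate to an unsaturated carbonyl compound.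

What can we say before any number? The forecaster saw the structures, the bonds that change, the method and the questions, but no number. The forecaster reasoned that the para piperidinyl group would push electron density through the ring into the enone and make C1 less electrophilic. The forecaster expected attack to cost conjugation, because C1 would become tetrahedral and the aryl ring would be cut off from the carbonyl. The thiophene should offer little extra activation, and the ester group should temper the thiolate. The forecaster pictured a bound ion-dipole minimum for the two partners in the gas phase, and it reasoned that some of that binding would be given up at the transition state. Against all this, the forecaster expected a naked anion to be very reactive, and it expected the product's charge to delocalise well. The forecaster reasoned that bonds to sulfur should be long and that the anionic surface should be flat, so it expected a long C1-S4 in the transition structure.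

Now we turn to the calculation. Behind both energies and geometries stands OrbMol v2, which is a neural network potential. The potential was built to copy ωB97M-V with def2-TZVPD. Geometries and energies both include a correction from a small network trained on like steps at the potential's target DFT level. We agree on one convention for the board: values are gas-phase electronic energy, counted from the two partners' complex.

How high is the climb? The calculation gives a 5.0 kcal/mol barrier. The blind forecast of 10.0 kcal/mol for the barrier lies 5.0 kcal/mol over the calculated value. For the step as a whole we write down a reaction energy of -4.1 kcal/mol, from start to end of the path. A single conformer and arrangement of the partners was followed, and a lower one may exist.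

Next we look at the bonds in the picture of the saddle point. Here charges and Wiberg bond orders were taken from GFN2-xTB. We write up C1-S4 with a bond order of 0.26 in the transition structure, beside C9-C1 with a bond order of 1.54 and C6-C9 with a bond order of 1.20.

What about the distance between S4 and C1? In the optimised product we find C1-S4 of length 1.89 Å in the path's last minimum. The saddle point has C1-S4 at 2.62 Å. The forecast of 2.40 Å for C1-S4 is 0.22 Å shorter than the calculated value. The saddle point lies below the separated partners.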